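`C[N+:5](=[CH2:2])[CH-:7]/[CH:1]=[C:9](/c1cccc(Cl)c1)[CH3:4]`

A: H4-C4 has to break and H4-C2 has to form. Here is the step as drawn: `C[N+:5](=[CH2:2])[CH-:7]/[CH:1]=[C:9](/c1cccc(Cl)c1)[CH3:4]>>C[N:5]([CH3:2])/[CH:7]=[CH:1]\[C:9](c1cccc(Cl)c1)=[CH2:4]`.

B: Give it its class.

A: As drawn, from left to right, this step is a [1,6] shift of hydrogen from a methyl group, cis to the dipole on the far carbon of the vinyl group, to the methylene end of a vinyl azomethine ylide, giving an N-methyl-1-aminodiene.

B: Walk me through the drawing, atom by atom.

A: On the left, N5 carries the formal positive charge and a methyl group, and it is double-bonded to C2. C7 carries the formal negative charge and is bonded to N5 and to C1. C1 is double-bonded to C9, and C9 holds the chlorophenyl ring and the methyl carbon C4, which bears H4.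

B: Count the chain that H4 has to cross: C4, C9, C1, C7, N5, C2. That is six atoms. H4 starts on a methyl carbon and has a methylene carbon as its target. Now the right side.

A: On the right, no formal charge remains. N5-C2 drops to a single bond, and C2 is now a second methyl group on N5. C1-C7 rises to a double bond, C9-C1 drops to a single bond and C4-C9 rises to a double bond.

B: Then H4 is the atom to watch, and the numbers come next.

A: For the energies, unless the sentence names something else, read every energy as electronic energy at B3LYP-D3(BJ)/def2-SVP in the gas phase and every barrier as measured from the minimum at the reactant end of the path. For the bonds, bond orders are Wiberg bond orders in the IAO basis.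

B: Start with H4 between C4 and C2. Where does it stand on the climb?

A: 25% into the stretch of the path in which the bonds change, the electronic energy at B3LYP-D3(BJ)/def2-SVP in the gas phase stands at 2.3 kcal/mol above the minimum at the reactant end of the path; H4-C2 is 1.69 Å long (bond order 0.19), H4-C4 is 1.17 Å long (0.74). The path has a single stage.

B: Where does the transition state lie?

A: The transition state comes at 40% of the stretch of the path in which the bonds change. Judged by how far the bond changes have come at the transition state, 34% on average (under 40% early, over 60% late), the transition state is early; the per cent of the stretch says where it lies on the way, which is another measure.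

B: How high does the energy stand there?

A: In the calculation the climb comes to a barrier of 3.2 kcal/mol at B3LYP-D3(BJ)/def2-SVP in the gas phase, in electronic energy, above the minimum at the reactant end of the path. Beside it stands a barrier of 5.2 kcal/mol at ωB97M-V/def2-TZVP//B3LYP-D3(BJ)/def2-SVP in the gas phase, in electronic energy, above the minimum at the reactant end of the path.

B: Now H4-C2 and H4-C4 beyond the barrier. What do they show?

A: 75% into the stretch of the path in which the bonds change, the electronic energy at B3LYP-D3(BJ)/def2-SVP in the gas phase stands at 10.5 kcal/mol below the minimum at the reactant end of the path; H4-C2 is 1.12 Å long (bond order 0.83), H4-C4 is 1.75 Å long (0.11). The path goes on beyond the point at 75% of that stretch: the energy there is still 9.7 kcal/mol above the minimum at the product end of the path. The calculation gives a -20.2 kcal/mol reaction energy at B3LYP-D3(BJ)/def2-SVP in the gas phase, in electronic energy, between the minima at the two ends of the path.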